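`N#Cc1cccc([C:2]#[CH:6])c1.C[S:4][OH:8]`

Two bonds have to be made and one broken, with C6-H8 and C2-S4 forming and O8-H8 breaking, in this reaction: `N#Cc1cccc([C:2]#[CH:6])c1.C[S:4][OH:8]>>C[S@:4]([C:2](c1cccc(C#N)c1)=[CH2:6])=[O:8]`.

The step drawn here, read from left to right, is a syn addition of a sulfenic acid to an alkyne over five centres, giving the vinyl sulfoxide.

Start with the alkyne `N#Cc1cccc([C:2]#[CH:6])c1`. Its triple bond runs between C2, which carries the benzene ring with the cyano group, and C6, the terminal carbon with its own hydrogen. The sulfenic acid `C[S:4][OH:8]` has a methyl group on S4, and S4 is joined to O8, which holds H8. Now look at the vinyl sulfoxide `C[S@:4]([C:2](c1cccc(C#N)c1)=[CH2:6])=[O:8]`. S4 sits on C2, so sulfur and the ring share one carbon, and C6 has become a methylene end by taking H8 next to its own hydrogen. C6-C2 is drawn there as a double bond. S4 and O8 stay joined on both sides of the arrow, their bond going from single to double as drawn, and S4 is drawn with a defined configuration in the product. The cyano group and the methyl group take part in none of the bonds that change.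

A synthetic chemist wants two things from a drawing like this: what the step costs, and how the three bonds share the job between them. Both need numbers from the calculation.

Throughout, by bond order is meant the Wiberg bond order in the IAO basis. The setting, unless another is named: electronic energy, B3LYP-D3(BJ)/def2-SVP, the gas phase, with a barrier measured from the complex of the two partners.

Where on the path does the transition state lie? The transition state lies at 51% of the stretch of the path in which the bonds change. The bonds to watch at this spot are C6-H8, C2-S4 and O8-H8, and the point at 51% of the stretch of the path in which the bonds change has an electronic energy at B3LYP-D3(BJ)/def2-SVP in the gas phase of 15.1 kcal/mol above the complex of the two partners, with 1.46 Å for C6-H8 (bond order 0.35), 2.39 Å for C2-S4 (0.36), 1.15 Å for O8-H8 (0.53).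

How high is the barrier? The climb comes out as a barrier of 15.1 kcal/mol at B3LYP-D3(BJ)/def2-SVP in the gas phase, in electronic energy, above the complex of the two partners. Beside it stands a barrier of 18.8 kcal/mol at ωB97M-V/def2-TZVP//B3LYP-D3(BJ)/def2-SVP in the gas phase, in electronic energy, above the complex of the two partners.

Do O8-H8 and C6-H8 change together or one after the other? Along the path O8-H8 and C6-H8 change together. How far along is each of these two at the transition state? O8-H8 and C6-H8 are about equally far along at the transition state. How far have all three bonds come on the bond-order measure? The three forming and breaking bonds have made 39% of their change in bond order at the transition state, on average: by that measure (under 40% early, over 60% late) it is early; where it lies on the way, in per cent of the stretch, is another measure. At what point of the stretch is each bond half changed? C6-H8 is half changed at 55% of the stretch of the path in which the bonds change, C2-S4 is half changed at 55% of that stretch, and O8-H8 is half changed at 54% of that stretch. The path has a single stage.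

Then look again at O8-H8, the bond that has to break, and at C2-S4, the bond from sulfur to carbon: the point at 97% of the stretch of the path in which the bonds change has an electronic energy at B3LYP-D3(BJ)/def2-SVP in the gas phase of 11.2 kcal/mol below the complex of the two partners, with 1.10 Å for C6-H8 (bond order 0.89), 2.01 Å for C2-S4 (0.74), 1.97 Å for O8-H8 (0.05).

From the point at 97% of that stretch the energy has 6.6 kcal/mol yet to fall to the minimum at the product end of the path. The calculation gives a reaction energy of -17.8 kcal/mol at B3LYP-D3(BJ)/def2-SVP in the gas phase, in electronic energy, between the minima at the two ends of the path. The def2-SVP basis is too small for the bonds of oxidised sulfur. On the same geometries the more reliable ωB97M-V/def2-TZVP gives this step a reaction energy of -24.9 kcal/mol.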